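`C1CC1[NH2+:8][BH3-:1].C/[N:3]=[CH:4]/c1ccoc1`

Look at the atoms that will react, and at what sits on them. N8 carries a cyclopropyl ring and H8, and it is bonded to B1, which carries H1. The two formal charges of this partner stand on N8 and B1. In the other partner, N3 carries a methyl group and C4 carries a furan ring, with a double bond joining N3 and C4. Here is the reaction as drawn: `C1CC1[NH2+:8][BH3-:1].C/[N:3]=[CH:4]/c1ccoc1>>C1CC1[NH:8][BH2:1].C[NH:3][CH2:4]c1ccoc1`. As drawn, from left to right, this step is a transfer of two hydrogens from an amine borane to an imine.

Which bonds change? H8-N8 and B1-H1 break, H8-N3 and H1-C4 form, and C4-N3 drops to a single bond.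

How high should that climb be? The forecaster pictured a hydride and a proton moving together. It reasoned that charge would then never build up strongly on either fragment. It expected a barrier somewhat below that of a single uncompensated hydride shift. The forecaster judged that the effects of the cyclopropyl group should roughly cancel. It expected the furan ring to raise the barrier a little, since its conjugation with the double bond would be lost on reduction. It expected that loss to trim the energy released as well. It thought the methyl group on N3 should help the proton half.

And the overall energy? The forecaster reasoned that turning the carbon-nitrogen double bond into single bonds should be clearly downhill. It expected the boron-nitrogen side to cost a little. It concluded that the sum should be distinctly exothermic but not extremely so.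

Now you can turn to the calculation. Here the level is ωB97M-V/def2-TZVP//B3LYP-D3(BJ)/def2-SVP in the gas phase, energies are told in electronic energy and a barrier is measured from the separated molecules, save where something else is named. The saddle point stands at a barrier of 15.6 kcal/mol in electronic energy above the separated molecules at ωB97M-V/def2-TZVP//B3LYP-D3(BJ)/def2-SVP in the gas phase. Turning to the climb: the blind forecast of 20.0 kcal/mol for the barrier in electronic energy above the separated molecules at ωB97M-V/def2-TZVP//B3LYP-D3(BJ)/def2-SVP in the gas phase turned out 4.4 kcal/mol too high.

What happens if you keep those geometries and change the method? On the geometries optimised at B3LYP-D3(BJ)/def2-SVP, the saddle point's and those of the minima on both sides, the barrier in electronic energy above the separated molecules in the gas phase comes to 8.4 kcal/mol at B3LYP-D3(BJ)/def2-SVP, 11.1 kcal/mol at B3LYP-D3(BJ)/6-31G(d), 13.8 kcal/mol at M06-2X/6-311+G(d,p), 13.5 kcal/mol at ωB97X-D/6-311+G(d,p) and 15.6 kcal/mol at ωB97M-V/def2-TZVP. Take the shifts one at a time. Going from B3LYP-D3(BJ)/def2-SVP to B3LYP-D3(BJ)/6-31G(d)//B3LYP-D3(BJ)/def2-SVP, in electronic energy in the gas phase, raises the barrier, counted from the separated molecules, by 2.7 kcal/mol. Next, going from B3LYP-D3(BJ)/def2-SVP to M06-2X/6-311+G(d,p)//B3LYP-D3(BJ)/def2-SVP, in electronic energy in the gas phase, raises the barrier, counted from the separated molecules, by 5.4 kcal/mol. And going from B3LYP-D3(BJ)/def2-SVP to ωB97X-D/6-311+G(d,p)//B3LYP-D3(BJ)/def2-SVP, in electronic energy in the gas phase, raises the barrier, counted from the separated molecules, by 5.1 kcal/mol.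

Where does the step lead? The path has a -19.9 kcal/mol reaction energy in electronic energy between the minima at the two ends of the path at ωB97M-V/def2-TZVP//B3LYP-D3(BJ)/def2-SVP in the gas phase. The same path also has a -18.0 kcal/mol reaction energy in electronic energy between the minima at the two ends of the path at B3LYP-D3(BJ)/def2-SVP in the gas phase. The separated molecules show a -24.0 kcal/mol reaction energy in electronic energy between the separate, relaxed molecules of the two sides at ωB97M-V/def2-TZVP//B3LYP-D3(BJ)/def2-SVP in the gas phase. The blind forecast of -14.0 kcal/mol for the reaction energy in electronic energy between the separate, relaxed molecules of the two sides at ωB97M-V/def2-TZVP//B3LYP-D3(BJ)/def2-SVP in the gas phase turned out 10.0 kcal/mol too high.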